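`C[C:4](=[CH2:7])[N-:2][N+:1]#[C:6]c1ccccc1Cl`

Let us start at the board with what is drawn. C6 carries a chlorophenyl ring, with the chlorine on the ring carbon next to the point of attachment. C4 carries a methyl group and the methylene end C7, and N2 stands on C4. N1 sits between N2 and C6, with the negative formal charge on N2 and the positive one on N1.

Here is the step as drawn: `C[C:4](=[CH2:7])[N-:2][N+:1]#[C:6]c1ccccc1Cl>>C[C:4]1=[N:2][N:1]=[C:6](c2ccccc2Cl)[CH2:7]1`

Reading across, C6-C7 forms, and the atoms C4, N2, N1, C6 and C7 close into a five-membered ring. N2-C4 rises to a double bond and C4-C7 drops to a single bond. The link between C6 and N1 is drawn triple on the left and double on the right, and both formal charges are gone on the right. The step drawn here, read from left to right, is a 1,5-electrocyclisation of an N-vinyl nitrile imine.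

That leaves us two open questions. How high is the saddle point on the way to this ring? And how far does that number differ from one level to another?

We have one set of structures to work with. The saddle point and the minima on both sides are optimised at B3LYP-D3(BJ)/def2-SVP, and each other level we take up is a single point on those geometries. The setting, unless another is named: electronic energy, B3LYP-D3(BJ)/def2-SVP, the gas phase; a barrier is measured from the reactant at its lowest located minimum.

For the closure of C6-C7, the calculation finds a barrier of 19.2 kcal/mol above the reactant at its lowest located minimum, in electronic energy at B3LYP-D3(BJ)/def2-SVP in the gas phase. The first single point gives a barrier of 20.9 kcal/mol above the reactant at its lowest located minimum, in electronic energy at B3LYP/def2-SVP//B3LYP-D3(BJ)/def2-SVP in the gas phase. The second brings a barrier of 20.3 kcal/mol above the reactant at its lowest located minimum, in electronic energy at M06-2X/def2-TZVP//B3LYP-D3(BJ)/def2-SVP in the gas phase. The third yields a barrier of 17.8 kcal/mol above the reactant at its lowest located minimum, in electronic energy at ωB97X-D/def2-TZVP//B3LYP-D3(BJ)/def2-SVP in the gas phase.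

Now the product side: what separates the open reactant from the closed ring? On the optimised structures we have a reaction energy of -38.8 kcal/mol between the reactant and the product, each at its lowest located minimum, in electronic energy at B3LYP-D3(BJ)/def2-SVP in the gas phase. The first single point gives a reaction energy of -36.9 kcal/mol between the reactant and the product, each at its lowest located minimum, in electronic energy at B3LYP/def2-SVP//B3LYP-D3(BJ)/def2-SVP in the gas phase. The second gives a reaction energy of -43.8 kcal/mol between the reactant and the product, each at its lowest located minimum, in electronic energy at M06-2X/def2-TZVP//B3LYP-D3(BJ)/def2-SVP in the gas phase, and the third a reaction energy of -46.4 kcal/mol between the reactant and the product, each at its lowest located minimum, in electronic energy at ωB97X-D/def2-TZVP//B3LYP-D3(BJ)/def2-SVP in the gas phase.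

Let us go back to the barrier and write each shift against the geometry's own level, in the same order on the board. At B3LYP-D3(BJ)/def2-SVP, in electronic energy, the D3(BJ) dispersion term lowers the barrier, counted from the reactant at its lowest located minimum, by 1.7 kcal/mol. Next in line, going from B3LYP-D3(BJ)/def2-SVP to M06-2X/def2-TZVP//B3LYP-D3(BJ)/def2-SVP, in electronic energy in the gas phase, raises the barrier, counted from the reactant at its lowest located minimum, by 1.1 kcal/mol. And at the end of the row, going from B3LYP-D3(BJ)/def2-SVP to ωB97X-D/def2-TZVP//B3LYP-D3(BJ)/def2-SVP, in electronic energy in the gas phase, lowers the barrier, counted from the reactant at its lowest located minimum, by 1.4 kcal/mol.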